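The question is this: for the step `C[SiH:7](C)[C@@H:5]1[CH:3]=[CH:4][CH:9]=[C:6]1Br>>C[SiH:7](C)[C@:6]1(Br)[CH:5]=[CH:3][CH:4]=[CH:9]1`, how high is the barrier, how long are the two silicon-carbon bonds at the saddle point, and where on the path between the two ends does that saddle point stand?

The forecaster could see the structures, the bonds that change, the level and the medium; it could see no number of the calculation. The drawing alone gives a good deal. The reactant holds a ring of five carbons: C5, C3, C4, C9 and C6. C5 carries the dimethylsilyl group and one hydrogen, and its ring neighbour C6 carries the bromine. The reactant has its double bonds at C4-C3 and C6-C9. In the product, C6 carries both the silicon and the bromine, and C5 keeps its hydrogen as a member of the diene. Si7-C5 breaks and Si7-C6 forms. C5-C3 and C9-C4 each rise to a double bond, and C6-C9 and C4-C3 each drop to a single bond, all in the same step. The methyl groups and the hydrogen on silicon stay where they are.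

The step drawn here, read from left to right, is a [1,5]-sigmatropic shift of a silyl group around a cyclopentadiene ring.

The forecaster pictured a large, polarisable silicon with low-lying acceptor orbitals forming a bridge over C5 and C6. It expected such a bridge to ease the shift. The forecaster reasoned that the bromine on C6 would raise the barrier somewhat. The forecaster argued that the product would be somewhat less stable than the reactant, since the bromine would lose its conjugation with the ring. The forecaster assumed that bridging would stretch both partial bonds by the same amount from an ordinary silicon-carbon single bond. It expected Si7-C5 and Si7-C6 to be close in length, with Si7-C6 marginally shorter because of the less stable product. The forecaster concluded that the bridge would keep the transition state nearly symmetric and therefore central.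

Now the calculation, beginning with the bond that breaks. The optimised reactant has Si7-C5 measuring 1.94 Å at the reactant end of the path, and the optimised saddle point has Si7-C5 measuring 2.20 Å at the transition state. The forecast of 2.33 Å for Si7-C5 is 0.13 Å longer than the calculated value and counts as a hit.

The bond that forms comes next. The optimised product has Si7-C6 measuring 1.94 Å at the product end of the path, and the saddle point has Si7-C6 measuring 2.23 Å at the transition state. The forecast of 2.28 Å for Si7-C6 is 0.05 Å longer than the calculated value and counts as a hit.

Lengths give way to electron counts. The bond orders are of Wiberg's kind, in the IAO basis and the charges are IAO charges, at B3LYP-D3(BJ)/def2-SVP. The saddle point carries Si7-C6 with a bond order of 0.36 at the transition state and Si7-C5 with a bond order of 0.39. The ring shares in the change. One pair of ring bonds shows C5-C3 with a bond order of 1.34 and C9-C4 with a bond order of 1.43. The other pair shows C6-C9 with a bond order of 1.35 and C4-C3 with a bond order of 1.45.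

Three atoms stand at the centre of the shift. For the carbon that gives up the silicon, the charges are C5 with a charge of -0.36 e at the reactant end of the path and C5 with a charge of -0.25 e at the transition state. For the carbon that receives it, the pair is C6 with a charge of -0.08 e at the reactant end of the path and C6 with a charge of -0.15 e at the transition state. For the silicon itself, the pair is Si7 with a charge of 0.97 e at the reactant end of the path and Si7 with a charge of 0.99 e at the transition state.

Where, then, does the saddle point stand on the path? Si7-C6 has made 45% of its change in bond order, and Si7-C5 has made 50% of its change in bond order. The two forming and breaking bonds have made 48% of their change in bond order on average. The blind forecast that the transition state would be central holds: the saddle point is central. Si7-C5 and Si7-C6 are about equally far along at the transition state. Along the path Si7-C5 and Si7-C6 change together, and along the path the bonds change in one stage.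

Energies remain. The level is ωB97M-V/def2-TZVP//B3LYP-D3(BJ)/def2-SVP in the gas phase and the energies are given in free energy (low modes after Grimme, 1 atm), unless something else is named; a barrier is counted from the minimum at the reactant end of the path. The step comes with a reaction energy of 1.1 kcal/mol in free energy (low modes after Grimme, 1 atm) between the minima at the two ends of the path at ωB97M-V/def2-TZVP//B3LYP-D3(BJ)/def2-SVP in the gas phase.

How much does a surrounding medium matter? Going from the gas phase to a conductor-like polarizable continuum model of toluene at B3LYP-D3(BJ)/def2-SVP, in electronic energy, moves the barrier, counted from the reactant at its lowest located minimum, by 0.3 kcal/mol, which counts as about the same. Going from the gas phase to the SMD (solvation model based on density) continuum model of toluene at B3LYP-D3(BJ)/def2-SVP, in electronic energy, moves the barrier, counted from the reactant at its lowest located minimum, by 0.3 kcal/mol, which counts as about the same. Going from the gas phase to a conductor-like polarizable continuum model of acetonitrile at B3LYP-D3(BJ)/def2-SVP, in electronic energy, moves the barrier, counted from the reactant at its lowest located minimum, by 0.5 kcal/mol, which counts as about the same. Going from the gas phase to the SMD (solvation model based on density) continuum model of acetonitrile at B3LYP-D3(BJ)/def2-SVP, in electronic energy, moves the barrier, counted from the reactant at its lowest located minimum, by 0.7 kcal/mol, which counts as about the same.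

That leaves the height of the barrier across the functionals. On the geometries optimised at B3LYP-D3(BJ)/def2-SVP, the saddle point's and those of the minima on both sides, the barrier in free energy (low modes after Grimme, 1 atm) above the minimum at the reactant end of the path in the gas phase comes to 17.1 kcal/mol at B3LYP-D3(BJ)/def2-SVP, 15.0 kcal/mol at PBE0-D3(BJ)/def2-SVP, 14.7 kcal/mol at PBE0-D3(BJ)/def2-TZVP, 17.2 kcal/mol at ωB97X-D/def2-TZVP and 15.5 kcal/mol at ωB97M-V/def2-TZVP. The blind forecast of 16.0 kcal/mol for the barrier in free energy (low modes after Grimme, 1 atm) above the minimum at the reactant end of the path at ωB97M-V/def2-TZVP//B3LYP-D3(BJ)/def2-SVP in the gas phase lies 0.5 kcal/mol over the calculated value and counts as a hit.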